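Start at the reactant end of the path, before any bond has started to change. The whole step, as drawn: `C[C@H:6]1[CH:1]=[C:9](c2ccccn2)[O:8]1>>C/[CH:6]=[CH:1]/[C:9](c1ccccn1)=[O:8]`. As drawn, from left to right, this step is a four-electron ring opening of a 2H-oxete.

Note to self: read the reactant atom by atom. It holds a four-membered ring, and going round that ring gives C6, C1, C9 and O8 in turn, with O8 closing back onto C6. C1 and C9 share the ring's one double bond, and the other three ring bonds are single. O8 sits between two carbons: C6, the saturated ring carbon, on one side and C9, an alkene carbon, on the other.

Now what each reacting atom carries. C6 bears a methyl group and a hydrogen, and it is a stereocentre, drawn with a defined configuration. C1 bears a single hydrogen. C9 bears the pyridine ring, joined through the ring carbon next to the pyridine nitrogen. That puts the pyridine ring directly on C9, and the ring's nitrogen two bonds away from C9. The methyl group and the pyridine ring stand on opposite sides of the four-membered ring, on C6 and C9.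

The product is an open chain, a ketone. Reading along it: the methyl group, then C6, double-bonded to C1, then C9, which carries O8 as its carbonyl oxygen and keeps the pyridine ring. The new double bond is drawn trans, with the methyl group on one end and C9 on the other. C6 is no longer a stereocentre, and the pyridine ring is the one ring left.

Bond by bond: O8-C6 breaks, and it is the only bond drawn as lost. No bond forms between atoms that were unconnected in the reactant. The other three changes are changes of order among atoms already joined. O8-C9 rises to a double bond. C1-C6 rises to a double bond. C9-C1 drops to a single bond. No hydrogen moves, and the methyl group and the pyridine ring stay on their carbons from one end of the step to the other.

Energies are electronic, at B3LYP-D3(BJ)/def2-SVP in the gas phase, counted from the minimum at the reactant end of the path; how far a bond has come means the share made of its change in Wiberg bond order between the path's two ends. 22.8 kcal/mol up to the saddle point, -28.8 kcal/mol from end to end of the path. The saddle point has O8-C6 at 1.97 Å (bond order 0.52). At the saddle point the breaking bond has come 46% of its way; its class, 209 steps computed alike, has a median of 48%, with eight of ten from 45% to 57%: this step lies at the lower edge of that span, within a point of its end. Cut in two at their median reaction energy, -27.6 kcal/mol, these steps part so: the more downhill half has its saddle points at a median of 48%, the other half at 50%: 2 points apart, the more downhill half the less far along, but step by step the tie is weak (a correlation of +0.23 between reaction energy and progress; under +0.50): in this class the two halves do not part clearly; this step is of the more downhill half. Beside two other classes computed alike, from the most downhill on, each with its median reaction energy and the median of how far the bonds have come at its saddle points: a 1,3-dipolar cycloaddition of an azimine to an alkyne, 158 steps: -51.5 kcal/mol, 30%; this step's class, 209 steps: -27.6 kcal/mol, 48%; a loss of carbon monoxide from a pyrrole-2,3-dione to an imidoylketene, 49 steps: +39.7 kcal/mol, 75%. A next step of this step's class has 9 points to allow for around the class's median: eight of ten or more of its steps keep within that. At the more reliable ωB97M-V/def2-TZVP the median reaction energy for the loss of carbon monoxide from a pyrrole-2,3-dione to an imidoylketene would be about +31 kcal/mol in place of +39.7 kcal/mol.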